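`o1[cH:4][cH:1][cH:3][cH:8]1.O=C1C=CC(=O)[CH:6]=[C:5]1Cl`

Two bonds have to be made: C4-C5 forms and C8-C6 forms. No bond is lost outright. The partners are `o1[cH:4][cH:1][cH:3][cH:8]1`, a five-membered ring with one oxygen, and `O=C1C=CC(=O)[CH:6]=[C:5]1Cl`, a six-membered ring with two carbonyl groups and a chlorine on C5. C4 and C8 are the two carbons next to the ring oxygen. C5 and C6 are the two ends of the chlorine-bearing double bond.

What happens to the bonds in between? As drawn, C4-C1 drops to a single bond, and C3-C8 drops to a single bond as well. C1-C3 rises to a double bond. C5-C6 drops to a single bond. The product is `O=C1C=CC(=O)[C@@H:6]2[C@H:8]3O[C@H:4]([CH:1]=[CH:3]3)[C@:5]12Cl`, in which the oxygen bridges C4 and C8.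

What does the saddle point look like? The reacting atoms C4, C1, C3, C8, C6 and C5 form a ring of six atoms there, and the approach is endo. Its geometry, like those of the minima on both sides, was optimised at B3LYP-D3(BJ)/def2-SVP in the gas phase. Every other level named below is a single point on those same structures.

How high is the barrier, and how does its value depend on the level named beside it? A convention comes before any answer: energies are given in electronic energy at B3LYP-D3(BJ)/def2-SVP in the gas phase, unless something else is named, and a barrier is counted from the separated molecules.

What does it do to leave the basis set as it is and take the level without the correction term in its name? Here going from B3LYP-D3(BJ)/def2-SVP to B3LYP/def2-SVP//B3LYP-D3(BJ)/def2-SVP, in electronic energy in the gas phase, raises the barrier, counted from the separated molecules, by 11.3 kcal/mol.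

And with the other basis set as well? In that case going from B3LYP-D3(BJ)/def2-SVP to B3LYP/6-31G(d)//B3LYP-D3(BJ)/def2-SVP, in electronic energy in the gas phase, raises the barrier, counted from the separated molecules, by 9.8 kcal/mol.

What if only the basis set is exchanged? Then going from B3LYP-D3(BJ)/def2-SVP to B3LYP-D3(BJ)/6-31G(d)//B3LYP-D3(BJ)/def2-SVP, in electronic energy in the gas phase, lowers the barrier, counted from the separated molecules, by 1.4 kcal/mol.

What of the one remaining level, which shares no part of its name with the geometry's own? For it, going from B3LYP-D3(BJ)/def2-SVP to M06-2X/6-311+G(d,p)//B3LYP-D3(BJ)/def2-SVP, in electronic energy in the gas phase, moves the barrier, counted from the separated molecules, by 0.6 kcal/mol, which counts as about the same.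

Now the barriers themselves, in the same order. At the geometry's own level the calculation finds a barrier of 14.9 kcal/mol in electronic energy above the separated molecules at B3LYP-D3(BJ)/def2-SVP in the gas phase. Next stands a barrier of 26.2 kcal/mol in electronic energy above the separated molecules at B3LYP/def2-SVP//B3LYP-D3(BJ)/def2-SVP in the gas phase. The single point after that yields a barrier of 24.7 kcal/mol in electronic energy above the separated molecules at B3LYP/6-31G(d)//B3LYP-D3(BJ)/def2-SVP in the gas phase. With only the basis set exchanged there is a barrier of 13.5 kcal/mol in electronic energy above the separated molecules at B3LYP-D3(BJ)/6-31G(d)//B3LYP-D3(BJ)/def2-SVP in the gas phase. The series closes with a barrier of 14.3 kcal/mol in electronic energy above the separated molecules at M06-2X/6-311+G(d,p)//B3LYP-D3(BJ)/def2-SVP in the gas phase.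

Where does the product lie with respect to the two separate partners? The geometry's own level returns a -4.8 kcal/mol reaction energy in electronic energy between the separate, relaxed molecules of the two sides at B3LYP-D3(BJ)/def2-SVP in the gas phase. The computed value is then a 5.9 kcal/mol reaction energy in electronic energy between the separate, relaxed molecules of the two sides at B3LYP/def2-SVP//B3LYP-D3(BJ)/def2-SVP in the gas phase. The next single points yield a 3.9 kcal/mol reaction energy in electronic energy between the separate, relaxed molecules of the two sides at B3LYP/6-31G(d)//B3LYP-D3(BJ)/def2-SVP in the gas phase. Then comes a -6.8 kcal/mol reaction energy in electronic energy between the separate, relaxed molecules of the two sides at B3LYP-D3(BJ)/6-31G(d)//B3LYP-D3(BJ)/def2-SVP in the gas phase. The remaining entry is a -9.9 kcal/mol reaction energy in electronic energy between the separate, relaxed molecules of the two sides at M06-2X/6-311+G(d,p)//B3LYP-D3(BJ)/def2-SVP in the gas phase.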